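What has to be made and what has to be broken in `CC(=O)/[CH:2]=[N+:5](/C)[O-:9].COC[N:8]=[CH2:3]>>COC[N:8]1[O:9][N:5](C)[C@H:2](C(C)=O)[CH2:3]1`? C2-C3 forms and O9-N8 forms. In the same step C2-N5 drops to a single bond and C3-N8 drops to a single bond. No bond is drawn as breaking. In the product, C2, C3, N8, O9 and N5 stand in a ring of five atoms. As drawn, from left to right, this step is a 1,3-dipolar cycloaddition of a nitrone to an imine. This way round is computed here as a rival to the other one; whether partners of these two kinds take it in an experiment is not said here. The saddle point in question is endo, with the acetyl carbonyl group s-trans to the reacting C2-N5 double bond.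

How high is its barrier? Is that one number, or does the answer move with the kind of energy and with the level of theory? And where does the step end up? A barrier needs a definition before it needs a value: unless something else is named, an energy here is an electronic energy at ωB97M-V/def2-TZVP on geometries from B3LYP-D3(BJ)/def2-SVP in the gas phase, and a barrier is counted from the separated molecules. Counted so, the calculation finds a barrier in electronic energy above the separated molecules at ωB97M-V/def2-TZVP//B3LYP-D3(BJ)/def2-SVP in the gas phase that comes to 22.3 kcal/mol.

What becomes of that number once zero-point energy enters? Next in line stands a barrier in electronic energy with zero-point energy above the separated molecules at ωB97M-V/def2-TZVP//B3LYP-D3(BJ)/def2-SVP in the gas phase that comes to 23.8 kcal/mol. The enthalpy of activation is the difference in enthalpy between the saddle point and the separated molecules, the heat taken up at constant pressure in reaching the saddle point. For this step the computed result is a barrier in enthalpy above the separated molecules at ωB97M-V/def2-TZVP//B3LYP-D3(BJ)/def2-SVP in the gas phase that comes to 23.1 kcal/mol.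

Free energy asks two further things of a sceptic: how are the low modes handled, and which standard state is meant? The harmonic treatment at the pressure standard state brings a barrier in free energy (harmonic, 1 atm) above the separated molecules at ωB97M-V/def2-TZVP//B3LYP-D3(BJ)/def2-SVP in the gas phase that comes to 37.1 kcal/mol. The other treatment of the low modes, at that same standard state, brings a barrier in free energy (low modes after Grimme, 1 atm) above the separated molecules at ωB97M-V/def2-TZVP//B3LYP-D3(BJ)/def2-SVP in the gas phase that comes to 37.7 kcal/mol. Passing to the concentration standard state, the harmonic treatment yields a barrier in free energy (harmonic, 1 M) above the separated molecules at ωB97M-V/def2-TZVP//B3LYP-D3(BJ)/def2-SVP in the gas phase that comes to 35.3 kcal/mol. There the other treatment yields a barrier in free energy (low modes after Grimme, 1 M) above the separated molecules at ωB97M-V/def2-TZVP//B3LYP-D3(BJ)/def2-SVP in the gas phase that comes to 35.8 kcal/mol.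

And the level of theory, in electronic energy again? With the saddle point and the minima on both sides kept as optimised at B3LYP-D3(BJ)/def2-SVP, the barrier in electronic energy above the separated molecules in the gas phase comes to 15.6 kcal/mol at B3LYP-D3(BJ)/def2-SVP, 15.8 kcal/mol at B3LYP-D3(BJ)/6-31G(d), 21.7 kcal/mol at M06-2X/6-311+G(d,p), 24.4 kcal/mol at M06-2X/def2-TZVP and 22.3 kcal/mol at ωB97M-V/def2-TZVP. How far does each stand from the level of the geometries? To begin with, going from B3LYP-D3(BJ)/def2-SVP to B3LYP-D3(BJ)/6-31G(d)//B3LYP-D3(BJ)/def2-SVP, in electronic energy in the gas phase, moves the barrier, counted from the separated molecules, by 0.2 kcal/mol, which counts as about the same. Going from B3LYP-D3(BJ)/def2-SVP to M06-2X/6-311+G(d,p)//B3LYP-D3(BJ)/def2-SVP, in electronic energy in the gas phase, raises the barrier, counted from the separated molecules, by 6.1 kcal/mol. Likewise, going from B3LYP-D3(BJ)/def2-SVP to M06-2X/def2-TZVP//B3LYP-D3(BJ)/def2-SVP, in electronic energy in the gas phase, raises the barrier, counted from the separated molecules, by 8.8 kcal/mol.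

Where does the step lead? The step carries a reaction energy of 5.3 kcal/mol in electronic energy between the minima at the two ends of the path at ωB97M-V/def2-TZVP//B3LYP-D3(BJ)/def2-SVP in the gas phase. The path shows a reaction energy of 12.5 kcal/mol in electronic energy between the minima at the two ends of the path at B3LYP-D3(BJ)/def2-SVP in the gas phase.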